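Which bonds change in this step, and how high is its barrier? The step as drawn is `CN(C)C(=O)[CH2:5][C:7](=O)[N:3]=[N+:6]=[N-:4]>>CN(C)C(=O)[CH2:5][N:3]=[C:7]=O.[N:6]#[N:4]`. The step drawn here, read from left to right, is a Curtius rearrangement.

The reactant `CN(C)C(=O)[CH2:5][C:7](=O)[N:3]=[N+:6]=[N-:4]` is a single molecule, and its reacting atoms lie along one chain. The methylene carbon C5 carries two hydrogens and stands between two carbonyl carbons: on one side the unlabelled carbon of the dimethylamide group, on the other C7. C7 bears the carbonyl oxygen and is bonded to N3, the nitrogen of the azide group that is attached to carbon. The azide group is a chain of three nitrogens, N3, N6 and N4. As drawn, a double bond joins N3 to N6 and another joins N6 to N4; N6 carries the formal positive charge and N4 the formal negative charge. The dimethylamide group, with its two methyl groups on nitrogen, has no bond on the list of changes and stays attached to C5.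

One bond forms in the step, C5-N3, and two break, C5-C7 and N3-N6. C5 is therefore bonded to N3 in place of C7. C7-N3, a single bond as drawn in the reactant, rises to a double bond. N6-N4, a double bond as drawn, rises to a triple bond, and these two atoms leave as dinitrogen, `N#N`. The other product is the isocyanate `CN(C)C(=O)[CH2:5][N:3]=[C:7]=O`: N3 now bears C5 and a double bond to C7, and C7 bears two double bonds, to N3 and to its oxygen. Neither product carries a formal charge.

Both barriers are electronic energies in the gas phase, counted from the reactant at its lowest located minimum, on geometries from B3LYP-D3(BJ)/def2-SVP. This step's barrier is 31.7 kcal/mol at M06-2X/def2-TZVP and 27.9 kcal/mol at ωB97M-V/def2-TZVP: it moves by -3.8 kcal/mol. Eight of ten of the 203 steps of its class computed alike show a move between -4.3 kcal/mol and -3.4 kcal/mol, with a median of -3.8 kcal/mol: this step lies inside that span. The barrier at M06-2X/def2-TZVP with the class's median added came within 0.5 kcal/mol of the barrier at ωB97M-V/def2-TZVP in eight of ten or more of these steps: allow for as much on a next step of the class. Tried on this step: 27.9 kcal/mol expected, 27.9 kcal/mol found at ωB97M-V/def2-TZVP: off by 0.0 kcal/mol, inside the allowance.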